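Let's begin with what you can read straight off the drawing. One partner is `Br[C:1]#[N+:3][O-:9]`: a bromine sits on C1, C1 is joined by a triple bond to N3, and N3 carries O9. Formal charges stand on this chain, plus on N3 and minus on O9. The other partner is `Fc1ccc([C:6](c2ccccc2)=[S:5])cc1`: C6 bears an unsubstituted phenyl ring and a phenyl ring with a fluorine at its para position, and C6 is joined by a double bond to S5.

Now set the two sides of the step beside each other: `Br[C:1]#[N+:3][O-:9].Fc1ccc([C:6](c2ccccc2)=[S:5])cc1>>Fc1ccc([C@:6]2(c3ccccc3)[O:9][N:3]=[C:1](Br)[S:5]2)cc1`. The step drawn here, read from left to right, is a 1,3-dipolar cycloaddition of a nitrile oxide to a thiocarbonyl group.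

Read the right-hand side atom by atom, as you would on the board. S5 now sits on C1, and O9 now sits on C6, so the ring runs C6, O9, N3, C1, S5 and back to C6, five atoms in all. The bromine stays on C1, and both aryl rings stay on C6. Two bonds form, C1-S5 and O9-C6. S5-C6 drops to a single bond. C1-N3 is drawn triple on the left and double on the right, and the formal charges on N3 and O9 are gone from the drawing. On the right, C6 has four single bonds: to O9, to S5 and to the two aryl rings.

The drawing leaves the path itself open, and that is what we follow now. Two conventions come in here. Unless something else is named, an energy here is an electronic energy at B3LYP-D3(BJ)/def2-SVP in the gas phase and a barrier is counted from the complex of the two partners. By bond order is meant the Wiberg bond order in the IAO basis, by charge the IAO charge.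

The atoms for you to watch are C1 and S5 on one side, O9 and C6 on the other. At 2% of the stretch of the path in which the bonds change, the electronic energy at B3LYP-D3(BJ)/def2-SVP in the gas phase is 5.1 kcal/mol above the complex of the two partners, with C1-S5 at 2.70 Å (bond order 0.09), O9-C6 at 2.89 Å (0.04).

Where does the transition state lie? The transition state is reached at 21% of the stretch of the path in which the bonds change. Judged by how far the bond changes have come at the transition state, 20% on average (under 40% early, over 60% late), the transition state is early; the per cent of the stretch says where it lies on the way, which is another measure.

How high is it? The calculation finds a 7.4 kcal/mol barrier at B3LYP-D3(BJ)/def2-SVP in the gas phase, in electronic energy, above the complex of the two partners. Beside it stands an 11.1 kcal/mol barrier at ωB97M-V/def2-TZVP//B3LYP-D3(BJ)/def2-SVP in the gas phase, in electronic energy, above the complex of the two partners.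

Which of the two new bonds has come further at that saddle point? C1-S5 is further along than O9-C6 at the transition state.

And over the whole stretch, do the bonds change together or one after the other? Along the path O9-C6 lags behind C1-S5. In the computed path, C1-S5 reaches half of its change at 33% of the stretch of the path in which the bonds change, and O9-C6 reaches half of its change at 69% of that stretch. Along the path the bonds change in one stage.

Come back now to C1-S5 and O9-C6. At 98% of the stretch of the path in which the bonds change, the electronic energy at B3LYP-D3(BJ)/def2-SVP in the gas phase is 23.5 kcal/mol below the complex of the two partners, with C1-S5 at 1.79 Å (bond order 1.01), O9-C6 at 1.50 Å (0.86).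

The point at 98% of that stretch is not the path's end: its energy stands 6.4 kcal/mol above the minimum at the product end of the path. The step has a reaction energy of -29.9 kcal/mol at B3LYP-D3(BJ)/def2-SVP in the gas phase, in electronic energy, between the minima at the two ends of the path. For steps of this kind the more reliable ωB97M-V/def2-TZVP puts the reaction energy about 10 kcal/mol lower than B3LYP-D3(BJ)/def2-SVP does, which would make it about -40 kcal/mol for this step.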